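Notes to self on this pair, starting from what is drawn. The first partner is `CC[C:9]#[N+:8][CH2-:4]`: a methylene end, C4, with a formal negative charge, joined to N8, which has the formal positive charge. N8 is triple-bonded to C9, and C9 bears an ethyl group. The second partner is `C/[CH:6]=[CH:7]\CC#N`: a double bond between C6 and C7, with a methyl group on C6 and a cyanomethyl group on C7. Each partner has two different reacting ends, and there are two ways to pair them.

Path 2 pairs C9 with C7 and C4 with C6: `CC[C:9]#[N+:8][CH2-:4].C/[CH:6]=[CH:7]\CC#N>>CC[C:9]1=[N:8][CH2:4][C@@H:6](C)[C@H:7]1CC#N`. Path 1 pairs C9 with C6 and C4 with C7: `CC[C:9]#[N+:8][CH2-:4].C/[CH:6]=[CH:7]\CC#N>>CC[C:9]1=[N:8][CH2:4][C@H:7](CC#N)[C@@H:6]1C`. On each path two carbon-carbon bonds form, and the alkene double bond drops to a single bond. Each product, `CCC1=NC[C@@H](C)[C@H]1CC#N` on path 2 and `CCC1=NC[C@H](CC#N)[C@@H]1C` on path 1, is a five-membered ring with a carbon-nitrogen double bond. In the product of path 2 the ethyl-bearing ring carbon is bonded to the carbon with the cyanomethyl group; in the product of path 1 it is bonded to the carbon with the methyl group.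

The forecaster reasoned that C4 would act as the nucleophilic end of the dipole and that C9 would act as the electron-poor end, which is probably mistaken: in a simple nitrile ylide the nucleophilic end is usually the nitrile carbon, here C9. It reasoned that the methyl group would push density toward C7 and that C6 would become the more electrophilic alkene carbon. The forecaster argued that the cyanomethyl group would pull density from C7, and it judged that this too would make C6 the better target. On the forecaster's premises, C4 should then bond to C6 and C9 to C7. The forecaster judged that pairing the ethyl-bearing C9 with the cyanomethyl-bearing C7 would count against path 2. It thought that this cost would be only partly felt. The forecaster reasoned that the electronic matching would outweigh it. It judged that neither alkene substituent would be a strong activator. The forecaster expected that path 2 would have the lower barrier, and it guessed a figure for the gap too.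

For the energies, note that unless something else is named, an energy here is an electronic energy at ωB97M-V/def2-TZVP on geometries from B3LYP-D3(BJ)/def2-SVP in the gas phase and a barrier is counted from the separated molecules. Now the two barriers. The blind forecast that path 2 would have the lower barrier holds: the barrier in electronic energy above the separated molecules at ωB97M-V/def2-TZVP//B3LYP-D3(BJ)/def2-SVP in the gas phase on path 1, 5.7 kcal/mol, is higher than that on path 2, 4.5 kcal/mol. The blind forecast of 1.5 kcal/mol for the gap by which path 2 would lie below the other, both barriers taken in electronic energy above the separated molecules at ωB97M-V/def2-TZVP//B3LYP-D3(BJ)/def2-SVP in the gas phase, came out 0.3 kcal/mol too large, which counts as a hit. Path 2 is favoured over path 1, of the paths computed. Put as one number, the barrier in electronic energy above the separated molecules at ωB97M-V/def2-TZVP//B3LYP-D3(BJ)/def2-SVP in the gas phase of path 1 lies 1.2 kcal/mol above that of path 2.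

With the energies in hand, back to geometry. What does each transition state look like, in distances and in how far each new bond has come? Take path 2 and its bonds C9-C7 and C4-C6. C9-C7 at the transition state of path 2, 2.43 Å, and C4-C6, 2.45 Å, are about the same. For the progress of a bond, keep in mind that the bond orders are of Wiberg's kind, in the IAO basis, at B3LYP-D3(BJ)/def2-SVP. On that measure, C9-C7 has covered 24% of the way to its product bond order at the transition state of path 2, and C4-C6 has covered 26% of the way to its product bond order. Set side by side, C4-C6 and C9-C7 are about equally far along at the transition state of path 2.

Now path 1, and again the bonds being made, C9-C6 and C4-C7. C4-C7 at the transition state of path 1, 2.55 Å, is longer than C9-C6, 2.39 Å. In bond order, C9-C6 has covered 24% of the way to its product bond order at the transition state of path 1, and C4-C7 has covered 23% of the way to its product bond order. Read together, C9-C6 and C4-C7 are about equally far along at the transition state of path 1.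

Where on the way from reactants to product do the two transition states stand? The transition state is early in both paths.

And what about the two products, measured against the starting pair? The reaction energy in electronic energy between the separate, relaxed molecules of the two sides at ωB97M-V/def2-TZVP//B3LYP-D3(BJ)/def2-SVP in the gas phase on path 2, -78.0 kcal/mol, and that on path 1, -78.5 kcal/mol, are about the same.

Finally, the calculation carries the two barriers at the level of the geometries as well, where the barrier in electronic energy above the separated molecules at B3LYP-D3(BJ)/def2-SVP in the gas phase on path 1, 2.8 kcal/mol, is higher than that on path 2, 1.2 kcal/mol.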